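Two bonds have to be made in `[CH:4]#[N+:6][CH2-:1].C/[CH:2]=[CH:5]/C(F)(F)F>>C[C@H:2]1[CH:4]=[N:6][CH2:1][C@@H:5]1C(F)(F)F`: C4-C2 and C1-C5 form. Nothing has to be broken outright: C2-C5 drops to a single bond, and no atom leaves either partner. The three-atom partner, `[CH:4]#[N+:6][CH2-:1]`, is a chain running from C4 through N6 to C1. C4 carries one hydrogen and is tied to the central nitrogen by a triple bond. N6 bears the formal positive charge, and C1, a methylene end, bears the formal negative charge. The alkene, `C/[CH:2]=[CH:5]/C(F)(F)F`, has its double bond between C2 and C5. C2 carries a methyl group and C5 a trifluoromethyl group, and the two groups stand trans across the double bond as drawn.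

Each end of the chain is joined to one alkene carbon: C4 to C2, and C1 to C5. The product, `C[C@H:2]1[CH:4]=[N:6][CH2:1][C@@H:5]1C(F)(F)F`, contains a ring of five atoms, which runs C2, C4, N6, C1, C5 and closes back on C2. The triple bond of the chain appears in this ring as a carbon-nitrogen double bond, the one double bond of the ring. The formal charges on N6 and C1 are gone, and the product is neutral. The methyl group stays on C2 and the trifluoromethyl group on C5. Each of these two carbons now carries a hydrogen, its original group and two ring bonds, and each is drawn as a stereocentre with a defined configuration. C4 keeps its hydrogen, and C1 keeps its two hydrogens. All of these changes belong to one reaction step. How high is its saddle point?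

Each number in a solvent rests on single points at the gas-phase geometries, in electronic energy at B3LYP-D3(BJ)/def2-SVP, and is set against the gas phase; the barrier is counted from the complex of the two partners; up to 0.5 kcal/mol counts as about the same. The calculation gives a barrier of 7.9 kcal/mol in the gas phase for this step. For acetonitrile, the conductor-like model lowers the barrier by 0.1 kcal/mol; SMD lowers it by 0.3 kcal/mol: both count as about the same as in the gas phase. For toluene, the conductor-like model leaves the barrier unchanged to the tenth of a kcal/mol; SMD lowers it by 0.3 kcal/mol: both count as about the same as in the gas phase. In the conductor-like model the barrier comes out about the same in acetonitrile and in toluene: 0.1 kcal/mol apart. By charge is meant the IAO charge. The labelled atoms are, as drawn, the chain atoms C1, N6 and C4 and the alkene carbons C2 and C5; at them C4-C2 and C1-C5 form, and C2-C5 drops to a single bond. The labelled atoms bear 0.11 e less charge, whatever its sign, at the transition state than at the reactant end of the path. Take 100 steps computed alike whose labelled atoms bear over 0.10 e less charge, signs aside, at the transition state: acetonitrile in the conductor-like model lowers the barrier in 31 of them, leaves it about the same in 37 and raises it in 32; this step is among the 37 with about the same barrier; in SMD acetonitrile leaves this step's barrier about the same.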